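Notes on this step, for later. The forecaster could see the structures, which bonds change, the level, the medium and what was asked. It could not see a single number of the calculation: no energy, no length, no bond order, no charge.

The step as drawn: `[BH3-:1][NH3+:6].Clc1ccccc1[CH:9]=[O:5]>>[BH2:1][NH2:6].Clc1ccccc1[CH2:9][OH:5]`.

As drawn, from left to right, this step is a transfer of two hydrogens from an amine borane to a carbonyl group.

Partner A is `[BH3-:1][NH3+:6]`, which bears B1, N6, H1 and H6, and partner B is `[O:5]=[CH:9]c1ccccc1Cl`, which bears O5 and C9.

Reading the drawing first. In partner A, B1 holds H1 and two other hydrogens and carries a formal negative charge, while N6 holds H6 and two other hydrogens and carries a formal positive charge. In partner B, C9 is double-bonded to O5, and the ring carries the chlorine on the carbon next to the one bearing C9. As drawn, H1-C9 forms, H6-O5 forms, B1-H1 breaks and H6-N6 breaks, and C9-O5 drops to a single bond.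

Now the reasoning from those structures. The forecaster reasoned that the chloro group should withdraw electron density and make C9 a somewhat better hydride acceptor, which should lower the barrier slightly. It expected conjugation of the ring with the carbonyl to stabilise the reactant and to keep the barrier from being very low. The forecaster reasoned that the barrier should owe its height to two bonds breaking at once and to the pyramidalisation demanded at C9. The forecaster expected the moving hydride to sit between B1 and C9 but still closer to B1. It reasoned that B1-H1 should be weak and polarised toward hydrogen. The forecaster concluded that the transition state would be central.

On to the calculation: energy first, then geometry, then bonding and charge, and the look of the transition state at the very end.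

How high is the climb? Unless something else is named, an energy here is a free energy (harmonic, 1 M) at ωB97M-V/def2-TZVP on geometries from B3LYP-D3(BJ)/def2-SVP in the gas phase, and a barrier is counted from the complex of the two partners. In the calculation, with the saddle point and the minima on both sides kept as optimised at B3LYP-D3(BJ)/def2-SVP, the barrier in free energy (harmonic, 1 M) above the complex of the two partners in the gas phase comes to 11.3 kcal/mol at B3LYP-D3(BJ)/def2-SVP, 13.3 kcal/mol at M06-2X/6-31G(d), 11.1 kcal/mol at M06-2X/def2-TZVP, 13.4 kcal/mol at ωB97X-D/def2-TZVP and 13.8 kcal/mol at ωB97M-V/def2-TZVP. The blind forecast of 24.0 kcal/mol for the barrier in free energy (harmonic, 1 M) above the complex of the two partners at ωB97M-V/def2-TZVP//B3LYP-D3(BJ)/def2-SVP in the gas phase lies 10.2 kcal/mol over the calculated value.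

For the step as a whole the calculation arrives at a reaction energy in free energy (harmonic, 1 M) between the minima at the two ends of the path at ωB97M-V/def2-TZVP//B3LYP-D3(BJ)/def2-SVP in the gas phase that comes to -17.1 kcal/mol.

What does it cost each partner to reach the transition state? The electronic distortion energy of partner A at B3LYP-D3(BJ)/def2-SVP in the gas phase, 20.0 kcal/mol, is larger than that of partner B, 12.6 kcal/mol. Against that stands an electronic interaction energy of -33.5 kcal/mol between the two distorted partners at the transition state at B3LYP-D3(BJ)/def2-SVP in the gas phase. And which pair of frontier orbitals lies closer? The gap from the HOMO of partner B to the LUMO of partner A at B3LYP-D3(BJ)/def2-SVP, 7.3 eV, is larger than the gap from the HOMO of partner A to the LUMO of partner B at B3LYP-D3(BJ)/def2-SVP, 5.2 eV.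

Geometry next, one hydrogen at a time, beginning with H1 on its boron side. The optimised structures have B1-H1 measuring 1.23 Å at the reactant end of the path and B1-H1 measuring 1.36 Å at the transition state. The forecast of 1.35 Å for B1-H1 is 0.01 Å shorter than the calculated value and counts as a hit.

Now the carbon side of the same hydrogen. The optimised structures have H1-C9 measuring 1.10 Å at the product end of the path and H1-C9 measuring 1.41 Å at the transition state. The forecast of 1.45 Å for H1-C9 is 0.04 Å longer than the calculated value and counts as a hit.

The other moving hydrogen is H6. Its nitrogen side has H6-N6 measuring 1.04 Å at the reactant end of the path and H6-N6 measuring 1.15 Å at the transition state. Its oxygen side has H6-O5 measuring 0.97 Å at the product end of the path and H6-O5 measuring 1.36 Å at the transition state.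

Bonding comes next. Bond orders are Wiberg bond orders in the IAO basis and charges are IAO charges, at B3LYP-D3(BJ)/def2-SVP. Among the forming bonds, the bond order of H1-C9 at the transition state, 0.40, is larger than that of H6-O5, 0.30. Among the breaking bonds, the bond order of B1-H1 at the transition state, 0.52, is smaller than that of H6-N6, 0.60. Beyond these four, the same structure has a C9-O5 bond order of 1.37 at the transition state and a B1-N6 bond order of 0.91.

Where does the charge go? Partner A has given up 0.27 e of charge at the transition state, and partner B has taken up 0.27 e of charge at the transition state. The boron atom has a charge of -0.35 e on B1 at the reactant end of the path and a charge of -0.17 e on B1 at the transition state. The carbonyl oxygen has a charge of -0.41 e on O5 at the reactant end of the path and a charge of -0.54 e on O5 at the transition state.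

What shape does the path have? The path runs in one stage.

And how far has each bond come? B1-H1 has covered 47% of the way to its product bond order at the transition state, and H1-C9 has covered 43% of the way to its product bond order. B1-H1 and H1-C9 are about equally far along at the transition state. For the second hydrogen, H6-O5 has covered 29% of the way to its product bond order at the transition state, and H6-N6 has covered 29% of the way to its product bond order. At the transition state, H6-O5 and H6-N6 are about equally far along. B1-H1 is further along than H6-N6 at the transition state. The four forming and breaking bonds have made 37% of their change in bond order on average at the transition state.

On the look of the transition state: the blind forecast that the transition state would be central does not hold: the transition state is early.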